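Let us begin with what stands on the board, `COC[C:2](=[CH2:5])/[CH:1]=[CH:8]\[CH:10]=[CH:6]/[CH3:11]`. At one end of the chain we have the methyl carbon C11, which carries H11 and is bonded to C6. C6 is double-bonded to C10, C10 is single-bonded to C8, and C8 is double-bonded to C1. C1 is bonded to C2, and C2 carries the methoxymethyl group and, by a double bond, the methylene carbon C5. So three double bonds stand in a conjugated row, with a methyl group at one end and the ether side chain on C2 near the other.

Where can H11 go? We draw two destinations. One is C1, the one-five hydrogen shift to Z-alkene: `C=C(COC)/[CH:1]=[CH:8]\[CH:10]=[CH:6]/[CH3:11]>>C=C(COC)[CH2:1]/[CH:8]=[CH:10]\[CH:6]=[CH2:11]`. The H11-C11 bond breaks and the H11-C1 bond forms. C11-C6 and C10-C8 each rise to a double bond, and C6-C10 and C8-C1 each drop to a single bond. The other destination is C5, the one-seven hydrogen shift to EZ-alkenes: `COC[C:2](=[CH2:5])/[CH:1]=[CH:8]\[CH:10]=[CH:6]/[CH3:11]>>COC/[C:2]([CH3:5])=[CH:1]/[CH:8]=[CH:10]\[CH:6]=[CH2:11]`. The H11-C11 bond breaks here too, and the H11-C5 bond forms. C11-C6, C10-C8 and C1-C2 each rise to a double bond, and C6-C10, C8-C1 and C2-C5 each drop to a single bond.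

What would one expect from the structures alone? The forecaster reasoned that the one-five hydrogen shift to Z-alkene path would have to break a carbon-hydrogen bond in a tightly bent chain. The forecaster reasoned that the triene could twist into a helix with the methyl end and the methylene end lying over each other. The forecaster thought that the hydrogen should pass between the two faces of that helix with ease. It reasoned that delocalization along the longer chain should ease the stretching of the carbon-hydrogen bond. The forecaster expected that the one-seven hydrogen shift to EZ-alkenes path would have the lower barrier. It expected that a definite gap would separate the two paths.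

Unless something else is named, an energy here is an electronic energy at ωB97M-V/def2-TZVP on geometries from B3LYP-D3(BJ)/def2-SVP in the gas phase and a barrier is counted from the reactant at its lowest located minimum. The blind forecast that the one-seven hydrogen shift to EZ-alkenes path would have the lower barrier holds: the barrier in electronic energy above the reactant at its lowest located minimum at ωB97M-V/def2-TZVP//B3LYP-D3(BJ)/def2-SVP in the gas phase on the one-seven hydrogen shift to EZ-alkenes path, 25.4 kcal/mol, is lower than that on the one-five hydrogen shift to Z-alkene path, 39.3 kcal/mol. As for the size of the gap, the blind forecast of 7.0 kcal/mol for the gap by which the one-seven hydrogen shift to EZ-alkenes path would lie below the other, both barriers taken in electronic energy above the reactant at its lowest located minimum at ωB97M-V/def2-TZVP//B3LYP-D3(BJ)/def2-SVP in the gas phase, came out 6.9 kcal/mol too small.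

Now we go to the saddle points, one path at a time. Bond orders are Wiberg bond orders in the IAO basis, at B3LYP-D3(BJ)/def2-SVP. Take the transfer to C1, whose saddle point has lengths of 1.46 Å for H11-C1 and 1.44 Å for H11-C11 at the transition state of the one-five hydrogen shift to Z-alkene path. H11-C11 stands at 52% of its change in bond order, and H11-C1 stands at 47% of its change in bond order. At the transition state of the one-five hydrogen shift to Z-alkene path, H11-C11 and H11-C1 are about equally far along.

Over on the transfer to C5, the saddle point has lengths of 1.37 Å for H11-C5 and 1.36 Å for H11-C11 at the transition state of the one-seven hydrogen shift to EZ-alkenes path. H11-C11 stands at 51% of its change in bond order, and H11-C5 stands at 48% of its change in bond order. H11-C11 and H11-C5 are about equally far along at the transition state of the one-seven hydrogen shift to EZ-alkenes path. Along the reaction coordinate, the transition state is central in both paths.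

Next come the products, where the reaction energy in electronic energy between the reactant and the product, each at its lowest located minimum at ωB97M-V/def2-TZVP//B3LYP-D3(BJ)/def2-SVP in the gas phase on the one-seven hydrogen shift to EZ-alkenes path, -3.7 kcal/mol, is lower than that on the one-five hydrogen shift to Z-alkene path, 0.2 kcal/mol. Beside the barriers we already have stands a second pair, in which the barrier in electronic energy above the reactant at its lowest located minimum at B3LYP-D3(BJ)/def2-SVP in the gas phase on the one-seven hydrogen shift to EZ-alkenes path, 20.0 kcal/mol, is lower than that on the one-five hydrogen shift to Z-alkene path, 38.3 kcal/mol.

We can now set the two paths side by side. The one-seven hydrogen shift to EZ-alkenes path is favoured over the one-five hydrogen shift to Z-alkene path, of the paths computed, and the barrier in electronic energy above the reactant at its lowest located minimum at ωB97M-V/def2-TZVP//B3LYP-D3(BJ)/def2-SVP in the gas phase of the one-five hydrogen shift to Z-alkene path lies 13.9 kcal/mol above that of the one-seven hydrogen shift to EZ-alkenes path.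

Which changing bond can we compare directly? H11-C11 stands in both paths. On the share of its change, the share of its change in bond order that H11-C11 has made at the transition state of the one-seven hydrogen shift to EZ-alkenes path, 51%, and that at the transition state of the one-five hydrogen shift to Z-alkene path, 52%, are about the same. On the distance itself, H11-C11 at the transition state of the one-five hydrogen shift to Z-alkene path, 1.44 Å, is longer than that bond at the transition state of the one-seven hydrogen shift to EZ-alkenes path, 1.36 Å. Do the barrier and the H11-C11 distance at the transition state go together in this pair? In this pair the lower barrier in electronic energy above the reactant at its lowest located minimum at ωB97M-V/def2-TZVP//B3LYP-D3(BJ)/def2-SVP in the gas phase goes with the shorter H11-C11 distance at the transition state.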